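`C[C:3](=[O:8])[C:2](C(F)(F)F)=[C:5]=[O:6].C[CH:7]=[O:4]`

A trifluoromethyl group and an acetyl group, made up of C3, O8 and a methyl group, sit on C2, which is the neighbour of the ketene carbon C5, and a methyl group and a hydrogen sit on C7 in the reaction `C[C:3](=[O:8])[C:2](C(F)(F)F)=[C:5]=[O:6].C[CH:7]=[O:4]>>C[C:3]1=[C:2](C(F)(F)F)[C:5](=[O:6])[O:4][C@H:7](C)[O:8]1`.

The step drawn here, read from left to right, is a [4+2] cycloaddition of an alpha-oxoketene with a carbonyl compound to a 1,3-dioxin-4-one.

What stands on each side? On the left are two molecules. One is the alpha-oxoketene, with C2 double-bonded to C5 and C5 double-bonded to O6. The other is acetaldehyde, with C7 double-bonded to O4. On the right is one molecule, whose six-membered ring runs through C3, C2, C5, O4, C7 and O8.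

Which bonds are new? O8-C7 forms, joining the acetyl oxygen to the aldehyde carbon. C5-O4 forms, joining the ketene carbon to the aldehyde oxygen.

Which bonds are gone? No link between two atoms is cut. O8-C3 drops to a single bond, C2-C5 drops to a single bond, and C7-O4 drops to a single bond. C3-C2 rises to a double bond.

What do the reacting atoms carry on the right? C7 now bears two ring oxygens, O4 and O8, and is drawn as a stereocentre of one configuration. C5 bears O4 as its new single-bonded oxygen.

Only the level of the energy changes: the geometries are those of B3LYP-D3(BJ)/def2-SVP; each reaction energy is taken between the separate, relaxed molecules of the two sides; all energies are electronic energies in the gas phase.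

This step's reaction energy reads -34.9 kcal/mol at M06-2X/def2-TZVP and -32.7 kcal/mol at ωB97M-V/def2-TZVP, a shift of +2.2 kcal/mol.

For this class (473 counted steps), the same change of level shifts the reaction energy by +1.9 kcal/mol in the median, by +1.2 kcal/mol to +2.5 kcal/mol in eight of ten; among those counted, this step lies inside that span.

With a further step of this class in hand, its reaction energy at M06-2X/def2-TZVP plus 1.9 kcal/mol stands for the one at ωB97M-V/def2-TZVP, give or take 0.7 kcal/mol, that span's farthest reach from its median; what the margin covers is the shift's spread among the counted steps, not the error of either level.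

Worked on this step, -34.9 kcal/mol plus 1.9 kcal/mol makes -33.0 kcal/mol; the value computed at ωB97M-V/def2-TZVP is -32.7 kcal/mol, 0.3 kcal/mol away, inside the margin.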